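`C[C:9]#[C:4][CH2:2][N@@+:3](C)(c1cccc([N+](=O)[O-])c1)[O-:7]`

C9-O7 and C2-N3 are the two bonds at stake in `C[C:9]#[C:4][CH2:2][N@@+:3](C)(c1cccc([N+](=O)[O-])c1)[O-:7]>>C[C:9](=[C:4]=[CH2:2])[O:7][N:3](C)c1cccc([N+](=O)[O-])c1`. C9-O7 forms and C2-N3 breaks. In the same step C4-C2 rises to a double bond and C9-C4 drops from a triple to a double bond. Read the drawing as a chemist planning a route: in the starting material N3 carries four groups, namely a methyl group, O7 with its negative charge, C2 and the aryl ring, and N3 bears the positive charge. In the product N3 keeps three of these, and O7, still attached to N3, has picked up C9, the alkyne carbon that bears a methyl group.

The second reaction starts from `C[C:9]#[C:4][CH2:2][N@+:3](C)([O-:7])c1ccc([N+](=O)[O-])cc1`. One thing differs: the 3-nitrophenyl group on N3 is replaced by a 4-nitrophenyl group. That group sits directly on N3, an atom that loses a bond. The nitro group itself sits further off, out on the ring. Both O7 and C2 are joined to N3 in the starting material.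

Does moving the nitro group around the ring touch the barrier at all? If it does, does anything show at the bond being broken at N3, or at the bond being made at O7? Does the end of the step shift as well?

The setting, unless another is named: electronic energy, ωB97M-V/def2-TZVP//B3LYP-D3(BJ)/def2-SVP, the gas phase, with a barrier measured from the reactant at its lowest located minimum. On that basis, going from the 3-nitrophenyl member to the 4-nitrophenyl member lowers the barrier in electronic energy above the reactant at its lowest located minimum at ωB97M-V/def2-TZVP//B3LYP-D3(BJ)/def2-SVP in the gas phase by 1.6 kcal/mol, from 20.7 kcal/mol to 19.1 kcal/mol.

Now for each saddle point. By bond order is meant the Wiberg bond order in the IAO basis, at B3LYP-D3(BJ)/def2-SVP. The group sits on N3. The bond to ask about next is C2-N3. How far has it come beside C9-O7? At the transition state of the 3-nitrophenyl member, C2-N3 is further along than C9-O7. For the other nitro position, at the transition state of the 4-nitrophenyl member, C2-N3 is further along than C9-O7.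

How evenly do the two bonds change, and how far has each come? The two members are about the same in the mean share of their change in bond order that the two forming and breaking bonds have made, the share of its change in bond order that C9-O7 has made, the share of its change in bond order that C2-N3 has made and the synchronicity, all at the transition state. And where on the path does the saddle point stand? The transition state is early in both members.

Now the end of the step, with the new carbon-oxygen bond made and the nitrogen-carbon bond gone. The reaction energy in electronic energy between the reactant and the product, each at its lowest located minimum at ωB97M-V/def2-TZVP//B3LYP-D3(BJ)/def2-SVP in the gas phase for the 3-nitrophenyl member, -16.1 kcal/mol, is higher than that for the 4-nitrophenyl member, -18.9 kcal/mol.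

A second reading of the two barriers stands beside the first. The barrier in electronic energy above the reactant at its lowest located minimum at B3LYP-D3(BJ)/def2-SVP in the gas phase for the 4-nitrophenyl member, 11.2 kcal/mol, is lower than that for the 3-nitrophenyl member, 13.2 kcal/mol.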